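`COC(=O)[C:9]1=[C:5](Cl)[C:8](=O)[C:3](=[O:7])[O:6]1`

A methyl ester group sits on C9 and a chlorine atom on C5, the two carbons of the ring double bond. Next to C5 stands C8, a ketone carbon with its own exocyclic oxygen, and next to C8 stands C3, whose carbonyl oxygen is O7. O6 is the ring oxygen, bonded to C3 on one side and to C9 on the other, and the ring is five-membered: C9, C5, C8, C3 and O6. The step as drawn is `COC(=O)[C:9]1=[C:5](Cl)[C:8](=O)[C:3](=[O:7])[O:6]1>>COC(=O)[C:9]([C:5](Cl)=[C:8]=O)=[O:6].[C-:3]#[O+:7]`.

Reading across the arrow, C3 and O7 leave as carbon monoxide, and everything else stays in one open chain, with the methyl ester group still on C9 and the chlorine atom still on C5. C3 has three bonded neighbours in the reactant: C8, O6 and O7. For carbon monoxide to depart, O6-C3 and C3-C8 break, and O7 is the one neighbour that C3 keeps. C3-O7, a double bond on the left of the arrow, is the triple bond of carbon monoxide on the right. Two bonds break, and no bond forms between atoms that were apart in the reactant.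

The rest of the change lies in the bond orders of the chain. O6, now bonded to C9 alone, is the oxygen of a ketone: O6-C9 rises to a double bond, and C5-C9 drops to a single bond. C8, parted from C3, keeps its oxygen, and C8-C5 rises to a double bond; C5, C8 and that oxygen make up a ketene unit that carries the chlorine atom. The bond from C5 to chlorine and the whole ester group appear unchanged on both sides of the arrow. The drawn ends state which bonds differ; they leave open how those changes are spaced along the path. The question for the calculation is how high the saddle point between these two ends lies.

Each number in a solvent rests on single points at the gas-phase geometries, in electronic energy at B3LYP-D3(BJ)/def2-SVP, and is set against the gas phase; the barrier is counted from the minimum at the reactant end of the path; up to 0.5 kcal/mol counts as about the same. The calculation gives this ring opening a barrier of 30.2 kcal/mol in the gas phase. The conductor-like model raises the barrier by 2.9 kcal/mol in acetonitrile and raises it by 1.6 kcal/mol in toluene. SMD raises the barrier by 3.8 kcal/mol in acetonitrile and raises it by 2.0 kcal/mol in toluene. Between the conductor-like model and SMD the barrier differs most for acetonitrile: by 0.9 kcal/mol, SMD's being the higher. Charges are IAO charges. The labelled atoms are the ring atoms C3, C5, C8, C9 and O6, with the carbonyl oxygen O7 on C3; at them O6-C3 and C3-C8 break, O6-C9 and C8-C5 rise to double bonds, C5-C9 drops to a single bond and C3-O7 becomes the triple bond of carbon monoxide. The labelled atoms bear 0.11 e more charge, whatever its sign, at the transition state than at the reactant end of the path. Take 100 steps computed alike whose labelled atoms bear over 0.10 e more charge, signs aside, at the transition state: acetonitrile in the conductor-like model lowers the barrier in 62 of them, leaves it about the same in 21 and raises it in 17; this step is among the 17 with the higher barrier; in SMD acetonitrile raises this step's barrier.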